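`C[C@@H:4]1[CH2:1][C:9](Cl)=[N:8]1`

The bonds to account for are C1-C4, C1-C9, N8-C4 and C9-N8, the four bonds of the ring in `C[C@@H:4]1[CH2:1][C:9](Cl)=[N:8]1>>C/[CH:4]=[N:8]/[C:9](Cl)=[CH2:1]`. As drawn, from left to right, this step is a four-electron ring opening of a 1-azetine.

The reactant is a neutral four-membered ring of three carbon atoms and one nitrogen atom, with no formal charge on any atom. C4 has four different neighbours: a methyl group, a hydrogen, C1 and N8. The drawing gives this stereocentre a defined configuration. C1 is a methylene group lying between C4 and C9. C9 bears the chlorine atom and no hydrogen. N8 lies between C9 and C4 and carries no substituent. The ring holds one double bond, C9-N8, and the other three ring bonds are drawn single.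

Every bond of the ring takes part in this step. C1-C4 breaks, and that opens the ring. C1-C9 rises to a double bond. N8-C4 rises to a double bond. C9-N8 drops to a single bond. No bond forms between atoms that were unbonded in the reactant, and the two structures are isomers.

The product, `[CH2:1]=[C:9](Cl)/[N:8]=[CH:4]/C`, is an open chain with two new double bonds, one on each side of N8. C1 is now a terminal methylene carbon. C9 still bears the chlorine atom, now on a carbon-carbon double bond. C4 still bears its methyl group and hydrogen, now on a carbon-nitrogen double bond, and it is no longer a stereocentre.

Counted from the reactant at its lowest located minimum; in this class one molecule passes through the saddle point; all at B3LYP-D3(BJ)/def2-SVP, geometries and harmonic frequencies too, as an ideal gas at 298.15 K and 1 atm. Added here are the changes in zero-point energy and thermal enthalpy and the entropy term, which is minus the temperature times the change in entropy. The barrier goes from 32.9 kcal/mol in electronic energy to 30.5 kcal/mol in free energy: by -2.4 kcal/mol. One molecule keeps its translation and nearly all its rotation: the entropy term alone comes to -0.5 kcal/mol. Four in five of 329 counted reactions of the class show a correction from -2.4 kcal/mol to -1.1 kcal/mol, median -1.6 kcal/mol; here it lies at the lower end of that range. For a further reaction of the class: its electronic barrier less 1.6 kcal/mol, margin 0.8 kcal/mol: enough in at least four of five counted reactions. Here: 31.3 kcal/mol with the median correction, 30.5 kcal/mol by the calculation: 0.8 kcal/mol apart, inside the margin.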